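Notes to self on the fragmentation of `NC(C=O)CCO` into `C=CN` and `O=CCO`.

The forecaster thought at once of a formyl shift through a small ring. As drawn, the labelled reaction is `N[CH:2]([CH:7]=O)[CH2:6][CH2:8]O>>N[CH:2]=[CH2:6].O=[CH:7][CH2:8]O`. The formyl carbon C7 sits on C2, the carbon that also bears the amino group. C2 is joined to the methylene C6, and C6 to C8, the carbon with the hydroxyl group. On the way to the products C2-C7 breaks, C8-C6 breaks, and C8-C7 forms. The reacting atoms C2, C6, C8 and C7 make a ring of four atoms at the transition state.

Now the reasoning from the structures alone. The forecaster reasoned that swapping one carbon-carbon single bond for another through so small a cycle should be electronically disfavoured, since it thought that the orbital phases could not be matched in a flat arrangement. It expected a climb well above that of a pericyclic process running through six atoms. The forecaster judged that the substituents would give only partial relief. The amino group, it reasoned, could steady positive charge at C2 while the bond to the formyl carbon stretches. The carbonyl group might take up negative charge, so a polarised saddle point was thought to be conceivable. The hydroxyl group on C8 was expected to be of no help to an incoming formyl group. The forecaster concluded that the formyl migration would be the main difficulty, and that the barrier should lie where forbidden exchanges of this ring size lie.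

On geometry, the forecaster pictured two breaking bonds and one forming bond locked in one ring. It expected both breaking bonds to be stretched by about the same amount. It also guessed that the saddle point would look like neither end of the path and would sit in the middle.

On to the optimised structures, geometry before energy. I start with the bond that carries the formyl group. At the outset the structure has C2-C7 measuring 1.52 Å at the reactant end of the path, and at the saddle point it has C2-C7 measuring 1.72 Å at the transition state. For this distance, the forecast of 2.10 Å for C2-C7 came out 0.38 Å too long.

Next the bond between the methylene carbon and the hydroxymethyl carbon. The minimum shows C8-C6 measuring 1.53 Å at the reactant end of the path, against C8-C6 measuring 2.29 Å at the transition state. The forecast of 2.12 Å for C8-C6 came out 0.17 Å too short. The two breaking bonds are thus stretched less equally than the forecaster expected, with C8-C6 stretched more than C2-C7.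

The new bond completes the ring. The saddle point has C8-C7 measuring 2.03 Å, and the path closes with C8-C7 measuring 1.52 Å at the product end of the path.

How far has each bond come? A convention before any of that: by bond order is meant the Wiberg bond order in the IAO basis, by charge the IAO charge, at B3LYP-D3(BJ)/def2-SVP. The two breaking bonds show a bond order of 0.61 for C2-C7 at the transition state and a bond order of 0.26 for C8-C6. The forming bond shows a bond order of 0.42 for C8-C7, and the future alkene bond a bond order of 1.14 for C2-C6. In terms of progress, C8-C6 has covered 74% of the way to its product bond order, while C2-C7 has covered 36% of the way to its product bond order. For the new bond, C8-C7 has covered 43% of the way to its product bond order. As to sequence, along the path C2-C7 lags behind C8-C6, and along the path C8-C7 and C2-C7 change together. Worth noting too that the path has a single stage. Over the whole set, on average the three forming and breaking bonds stand at 51% of their change in bond order at the transition state. Regarding where the saddle point lies on the path, the blind forecast that the transition state would be central holds: the saddle point is central.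

Charges on the two ends of the migrating bond, for my own reference. The formyl carbon goes from C7 with a charge of 0.24 e at the reactant end of the path to C7 with a charge of 0.18 e at the transition state. Its old partner goes from C2 with a charge of -0.04 e at the reactant end of the path to C2 with a charge of -0.02 e at the transition state.

Finally the energies. The convention: what follows is electronic energy at ωB97M-V/def2-TZVP on geometries from B3LYP-D3(BJ)/def2-SVP in the gas phase wherever nothing else is named, with each barrier counted from the minimum at the reactant end of the path. Between the ends of the path the calculation gives a reaction energy of 16.5 kcal/mol in electronic energy between the minima at the two ends of the path at ωB97M-V/def2-TZVP//B3LYP-D3(BJ)/def2-SVP in the gas phase. The climb to the four-atom ring comes out as an 88.7 kcal/mol barrier in electronic energy above the minimum at the reactant end of the path at ωB97M-V/def2-TZVP//B3LYP-D3(BJ)/def2-SVP in the gas phase. On the height, the blind forecast of 65.0 kcal/mol for the barrier in electronic energy above the minimum at the reactant end of the path at ωB97M-V/def2-TZVP//B3LYP-D3(BJ)/def2-SVP in the gas phase came out 23.7 kcal/mol too low.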